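Two bonds have to be made in `CC[N+:1](=[CH2:3])[O-:9].CN(C)C(=O)[C:6]#[N:2]>>CC[N:1]1[CH2:3][N:2]=[C:6](C(=O)N(C)C)[O:9]1`, C3-N2 and O9-C6, and no bond is broken outright. As drawn, from left to right, this step is a 1,3-dipolar cycloaddition of a nitrone to a nitrile.

The nitrone is `CC[N+:1](=[CH2:3])[O-:9]`. Its nitrogen N1 carries the formal positive charge and three substituents: an ethyl group, the methylene carbon C3 through a double bond, and the oxygen O9 through a single bond. O9 carries the formal negative charge and has no other neighbour, and C3 bears two hydrogens. The three atoms C3, N1 and O9 make up the dipole, with C3 and O9 as its two ends. The nitrile is `CN(C)C(=O)[C:6]#[N:2]`. Its cyano group joins C6 to N2 by a triple bond; N2 has no other neighbour, and C6 carries on its other side the carbonyl carbon of a dimethylamide group. That carbonyl and the two methyl groups on the amide nitrogen stand outside the reacting atoms, as does the ethyl group on N1.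

The methylene end C3 bonds to the nitrile nitrogen N2, and the oxygen end O9 bonds to the nitrile carbon C6. In the same step, C3-N1 drops to a single bond and N2-C6 drops to a double bond. N1-O9 is drawn as a single bond on both sides of the arrow. The product, `CC[N:1]1[CH2:3][N:2]=[C:6](C(=O)N(C)C)[O:9]1`, holds a new five-membered ring of N1, C3, N2, C6 and O9 and is drawn with no formal charges; C3 now stands between two nitrogens, and C6 bears the ring oxygen and the dimethylamide group.

Electronic energies in the gas phase, barriers from the separated molecules; both levels on geometries from B3LYP-D3(BJ)/def2-SVP. This step's barrier reads 5.4 kcal/mol at B3LYP-D3(BJ)/def2-SVP and 9.4 kcal/mol at ωB97M-V/def2-TZVP, a move by +4.0 kcal/mol. Eight of ten of the 49 steps of its class computed alike show a move between +1.3 kcal/mol and +4.0 kcal/mol, with a median of +3.2 kcal/mol: this step lies at the upper edge of that span. A next step of this class computed alike: its barrier at B3LYP-D3(BJ)/def2-SVP plus the class's median, give or take 1.9 kcal/mol, is what to expect at ωB97M-V/def2-TZVP: it held in eight of ten or more of these steps. For this step the sum is 8.6 kcal/mol and the barrier at ωB97M-V/def2-TZVP 9.4 kcal/mol: 0.8 kcal/mol apart, within the allowance; without the median added the miss is 4.0 kcal/mol; this step is one of the 49 steps counted.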